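In `CC(=O)OC[C:1](=[CH2:3])[CH2:5][S:6][C:7]#[N:9]>>CC(=O)OC[C:1]([CH2:3][N:9]=[C:7]=[S:6])=[CH2:5]`, the left-hand structure has the sulfur S6 on the methylene carbon C5, and S6 also bears the cyano group of C7 and N9. As drawn, from left to right, this step is a [3,3]-sigmatropic rearrangement of an allylic cyanate or thiocyanate to an isocyanate or isothiocyanate. C5 is bonded to C1, the internal carbon of a terminal alkene whose other end is the methylene carbon C3. C1 also carries a methylene group whose oxygen belongs to an acetate ester. C3 and C5 each hold two hydrogens, and N9 has no partner but C7 in the reactant. The reactant is the thiocyanate, and the product is the isothiocyanate, with nitrogen in place of sulfur on the allylic carbon. The new bond N9-C3 forms, and S6-C5 breaks. N9-C7 is a triple bond on the left and a double bond on the right, and C7-S6 rises to a double bond. In the carbon chain, C1-C3 drops to a single bond and C5-C1 rises to a double bond, with C5 as the terminal methylene of the new alkene. At the saddle point the reacting atoms form a ring of six atoms. The structures are the gas-phase ones throughout, and a solvent model is laid on them in single-point calculations; the level is B3LYP-D3(BJ)/def2-SVP throughout, and the kind of energy is electronic; barriers are heights above the reactant at its lowest located minimum. For this step a barrier of 18.6 kcal/mol in a conductor-like polarizable continuum model of acetonitrile stands beside one of 17.5 kcal/mol in the SMD (solvation model based on density) continuum model of acetonitrile, and the shift is -1.1 kcal/mol. In the class as counted, 384 steps, the barrier shifts by a median of -0.7 kcal/mol, in eight of ten steps by -1.3 kcal/mol to -0.3 kcal/mol; this step is one of the counted; it lies within that span. When a further step of the class is taken up, to get the barrier in the SMD model of acetonitrile, take 0.7 kcal/mol off the one in the conductor-like model of acetonitrile; the margin on that is 0.6 kcal/mol (so far does the span reach from its median); no error of a continuum model is in that margin, only the spread of the shift; the margin of this class is larger than half of its median shift (0.6 kcal/mol against 0.7 kcal/mol): in eight of ten counted steps the barrier shifts the same way, by -1.3 kcal/mol at one end and -0.3 kcal/mol at the other. With this step's own numbers the rule reads 18.6 kcal/mol less 0.7 kcal/mol, or 17.9 kcal/mol; computed in the SMD model of acetonitrile, the barrier is 17.5 kcal/mol, so that 0.4 kcal/mol lies between the two, inside the margin; with nothing taken off the gap would be 1.1 kcal/mol. On the same geometries the more reliable ωB97M-V/def2-TZVP puts this step's gas-phase barrier 8.4 kcal/mol higher than B3LYP-D3(BJ)/def2-SVP does.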